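`c1ccc(/[CH:2]=[CH:7]/[O:5][CH2:6][CH:8]=[CH2:4])nc1`

Start with what hangs on the reacting atoms. C2 carries a pyridine ring, joined through the ring carbon next to the nitrogen, plus one hydrogen, and it is double-bonded to C7. C7 holds one hydrogen and O5, so the pyridine ring and the oxygen sit on the two ends of one alkene. O5 is an ether oxygen, and its other neighbour is C6, a methylene. C6 is bonded to C8, and C8 is double-bonded to the terminal methylene C4. So this is an allyl vinyl ether, with the pyridine ring on the vinyl carbon that does not hold oxygen. Walking along the chain gives C2, C7, O5, C6, C8, C4: one double bond at each end and three single bonds between them.

Here is the step as drawn: `c1ccc(/[CH:2]=[CH:7]/[O:5][CH2:6][CH:8]=[CH2:4])nc1>>c1ccc([C@H:2]([CH2:4][CH:8]=[CH2:6])[CH:7]=[O:5])nc1`.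

Now the product side. C2 holds the pyridine ring, one hydrogen, C7 and a new carbon neighbour, C4. Those are four different groups, and the product is drawn as one configuration at C2. C7 and O5 are now an aldehyde. C4, C8 and C6 make an allyl group bound through C4, with C6 as the new terminal methylene. The allyl unit has swapped ends: it was held on oxygen through C6, and it is held on carbon through C4.

Bond by bond, C2-C4 forms and O5-C6 breaks. C7-O5 rises to a double bond, and so does C6-C8. C2-C7 drops to a single bond, and so does C8-C4. The pyridine ring and the hydrogens keep all their bonds in this step. At the saddle point the six reacting atoms form a ring, and its shape is a boat.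

Energies are electronic, at B3LYP-D3(BJ)/def2-SVP; the barrier is counted from the minimum at the reactant end of the path; each number in a solvent rests on single points at the gas-phase geometries and is set against the gas phase; 0.5 kcal/mol or less counts as about the same. The calculation gives this rearrangement a barrier of 30.8 kcal/mol in the gas phase. The conductor-like model lowers the barrier by 1.5 kcal/mol in acetonitrile and lowers it by 0.8 kcal/mol in toluene. SMD lowers the barrier by 1.1 kcal/mol in acetonitrile and lowers it by 0.5 kcal/mol in toluene: the second counts as about the same as in the gas phase. Which of the two continuum models is used, the conductor-like one or SMD, moves the barrier by no more than 0.5 kcal/mol for either solvent. The charges are IAO charges. The labelled atoms are the six of the chain, C2, C7, O5, C6, C8 and C4: C2-C4 forms between its two end carbons, O5-C6 breaks at its centre, C7-O5 and C6-C8 each rise to a double bond, and C2-C7 and C8-C4 each drop to a single bond. Signs aside, the labelled atoms bear 0.18 e more charge at the transition state than at the reactant end of the path. In every 100 steps computed alike whose labelled atoms bear over 0.10 e more charge, signs aside, at the transition state, acetonitrile in the conductor-like model lowers the barrier in 73, raises it in 7 and leaves it about the same in 20: this step belongs to the 73 with the lower barrier; in SMD acetonitrile lowers this step's barrier.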